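`CC(=O)c1ccc(-c2cccc[c:3]2[N+:5]#[C-:2])cc1`

Two bonds have to change in this step: C3-C2 has to form and C3-N5 has to break. I make molecules for a living, and I want the drawing in front of me before anything else: `CC(=O)c1ccc(-c2cccc[c:3]2[N+:5]#[C-:2])cc1>>CC(=O)c1ccc(-c2cccc[c:3]2[C:2]#[N:5])cc1`. As drawn, from left to right, this step is a rearrangement of an isocyanide to a nitrile.

Read it the way you read any scheme. The left-hand structure has two six-membered benzene rings joined by a single bond. C3 is a ring carbon, and it carries N5. N5 has a formal plus charge and is triple-bonded to C2, which has a formal minus charge. On the right, C3 carries C2, and C2 is triple-bonded to N5, with both formal charges gone. The two-atom group stays joined, and the atom tied to C3 changes from N5 to C2. Next to C3 sits the ring carbon that carries the second benzene ring, and that second ring has an acetyl group at the position opposite the link. The link between the rings and the acetyl group are the same on both sides of the arrow.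

That leaves several questions open. Where on the path does the transition state lie? Do the two bonds change together or one after the other? How high is the climb from the left-hand structure, and where does the right-hand structure stand against it?

For the numbers, what follows is electronic energy at B3LYP-D3(BJ)/def2-SVP in the gas phase wherever nothing else is named, with each barrier counted from the minimum at the reactant end of the path. For the bonds, the charges are IAO charges and the bond orders are of Wiberg's kind, in the IAO basis.

The atom to watch is C3, with its distance to C2 and its distance to N5. On the climb, at 26% of the stretch of the path in which the bonds change the electronic energy at B3LYP-D3(BJ)/def2-SVP in the gas phase is 32.6 kcal/mol above the minimum at the reactant end of the path, with C3-C2 at 2.02 Å (bond order 0.20), C3-N5 at 1.49 Å (0.85).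

Keep your eye on the same two contacts and go on toward the top. Does the path pause anywhere between its two ends, at a resting place with a structure of its own? The path runs in one stage. And where is the top? The transition state comes at 63% of the stretch of the path in which the bonds change, and judged by how far the bond changes have come, the transition state is late.

How high is that top? The calculation gives a barrier of 42.6 kcal/mol in electronic energy above the minimum at the reactant end of the path at B3LYP-D3(BJ)/def2-SVP in the gas phase, alongside a barrier of 37.3 kcal/mol in electronic energy above the minimum at the reactant end of the path at ωB97M-V/def2-TZVP//B3LYP-D3(BJ)/def2-SVP in the gas phase.

Now for the timing of the two bonds. Each one gets its own mark on the path: C3-C2 reaches half of its change at 53% of the stretch of the path in which the bonds change, and C3-N5 reaches half of its change at 57% of that stretch.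

Now look again at C3 on the product side of the transition state, and read its two distances and two bond orders against those from the climb. Next on the path, at 74% of the stretch of the path in which the bonds change the electronic energy at B3LYP-D3(BJ)/def2-SVP in the gas phase is 40.7 kcal/mol above the minimum at the reactant end of the path, with C3-C2 at 1.58 Å (bond order 0.81), C3-N5 at 1.93 Å (0.28). The point at 74% of that stretch is not the path's end: its energy stands 60.1 kcal/mol above the minimum at the product end of the path. The step has a -19.4 kcal/mol reaction energy in electronic energy between the minima at the two ends of the path at B3LYP-D3(BJ)/def2-SVP in the gas phase.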